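What sits around the reacting atoms? In `C[B:7](C)[O:8][C:1](C1CC1)=[CH2:3]`, C1 carries a cyclopropyl ring, is bonded to O8 and is double-bonded to the methylene carbon C3. O8 is bonded in turn to B7, and B7 carries two methyl groups. The partner is acetaldehyde, `C[CH:2]=[O:6]`, with a methyl group and a hydrogen on C2 and a double bond from C2 to O6. In the other member, `COC[C:1](=[CH2:3])[O:8][B:7](C)C`, the same frame carries a methoxymethyl group on C1 in place of the ring. That is the one change.

Which bonds change? The reaction as drawn for the cyclopropyl member is `C[B:7](C)[O:8][C:1](C1CC1)=[CH2:3].C[CH:2]=[O:6]>>C[B:7](C)[O:6][C@H:2](C)[CH2:3][C:1](C1CC1)=[O:8]`. Two bonds form, C3-C2 and B7-O6, and one breaks, O8-B7. C1-O8 rises to a double bond, while C3-C1 and O6-C2 each drop to a single bond.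

Where does the varied group stand? It sits on C1. C1 stands on none of the three bonds that form or break, and it is a neighbour of both C3 and O8. The ether oxygen of the methoxymethyl group lies one carbon away from C1.

What should the change do to the barrier? The forecaster reasoned that the group on C1 would act electronically through C1 into the double bond. The forecaster reasoned that the cyclopropyl ring would donate into that double bond and make C3 a better nucleophile. It expected the ring to support the ketone character developing at C1 as well. The methoxymethyl group should work the other way, with its oxygen drawing electron density away from C1. The forecaster expected no useful help from the ether oxygen at boron. The forecaster expected the cyclopropyl member to have the lower barrier, and it guessed a size for the gap.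

Unless something else is named, an energy here is an electronic energy at ωB97M-V/def2-TZVP on geometries from B3LYP-D3(BJ)/def2-SVP in the gas phase, and a barrier is counted from the separated molecules. The blind forecast that the cyclopropyl member would have the lower barrier holds: the barrier in electronic energy above the separated molecules at ωB97M-V/def2-TZVP//B3LYP-D3(BJ)/def2-SVP in the gas phase for the cyclopropyl member, -0.9 kcal/mol, is lower than that for the methoxymethyl member, 0.6 kcal/mol. As for the size of the gap, the blind forecast of 2.0 kcal/mol for the gap by which the cyclopropyl member would lie below the other, both barriers taken in electronic energy above the separated molecules at ωB97M-V/def2-TZVP//B3LYP-D3(BJ)/def2-SVP in the gas phase, came out 0.5 kcal/mol too large, which counts as a hit. Set member against member, the barrier in electronic energy above the separated molecules at ωB97M-V/def2-TZVP//B3LYP-D3(BJ)/def2-SVP in the gas phase of the cyclopropyl member lies 1.5 kcal/mol below that of the methoxymethyl member.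

What do the two transition states show? C3-C2 joins the two molecules, and C3 is a neighbour of C1. C3-C2 at the transition state of the methoxymethyl member, 2.38 Å, is shorter than that bond at the transition state of the cyclopropyl member, 2.46 Å.

What of the boron transfer and the charges on the reacting atoms? The bond orders are of Wiberg's kind, in the IAO basis and the charges are IAO charges, at B3LYP-D3(BJ)/def2-SVP. The two members are about the same in the B7-O6 distance, the O8-B7 distance, the charge on C3, the charge on O8, the charge on B7, the charge on O6 and the charge on C2, all at the transition state.

How far has each bond come within a member? At the transition state of the cyclopropyl member, B7-O6 is further along than C3-C2, and at the transition state of the cyclopropyl member, B7-O6 is further along than O8-B7. At the transition state of the methoxymethyl member, B7-O6 is further along than C3-C2, and B7-O6 is further along than O8-B7 at the transition state of the methoxymethyl member. The transition state is early in both members.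

Where does the step end? The products are `C[B:7](C)[O:6][C@H:2](C)[CH2:3][C:1](=[O:8])C1CC1` and `COC[C:1](=[O:8])[CH2:3][C@H:2](C)[O:6][B:7](C)C`, each with a ketone at C1 and boron on O6. The reaction energy in electronic energy between the separate, relaxed molecules of the two sides at ωB97M-V/def2-TZVP//B3LYP-D3(BJ)/def2-SVP in the gas phase for the cyclopropyl member, -32.0 kcal/mol, is lower than that for the methoxymethyl member, -29.9 kcal/mol.

Does the barrier go along with the C3-C2 distance at the transition state in this pair?

In this pair the lower barrier in electronic energy above the separated molecules at ωB97M-V/def2-TZVP//B3LYP-D3(BJ)/def2-SVP in the gas phase goes with the longer C3-C2 distance at the transition state.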